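I start with what is drawn. The reactant is `C[CH:3]1O[CH2:8][CH:7](C)[O:6][O:2]1`, a six-membered ring. C3 carries a methyl group and sits between the ether oxygen and the peroxide oxygen O2. O2 is joined to O6, and O6 to C7. C7 carries the other methyl group and is bonded to the methylene carbon C8. C8 is bonded to the ether oxygen, and that closes the ring.

Now the products. One is `C/[CH:7]=[O+:6]\[O-:2]`, which keeps C7, O6 and O2. The other is `C[C@H:3]1O[CH2:8]1`, a three-membered ring of C3, the ether oxygen and C8. I list what must happen. C3-O2 breaks. C7-C8 breaks. C3-C8 forms. C7-O6 rises to a double bond. The reacting atoms make a ring of five in the transition state.

What would one expect from the structures alone? The forecaster reasoned that the bond from C3 to the peroxide oxygen should give way most easily. It thought that the ether oxygen and the methyl group on C3 could support positive character there. The forecaster pictured the methylene carbon then shifting onto C3 as a migrating group. It reasoned that such a group would start to bond to its new partner while its old bond is still partly there, so it expected C3-C8 to change before C7-C8. The forecaster expected two recognizable stages through a single transition state, with cleavage coming ahead of migration. It argued that two bonds are given up and both products would be high in energy, so the transition state should be late and the barrier large.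

Now I walk the path. I fix my conventions before I look at anything: bond orders are Wiberg bond orders in the IAO basis and charges are IAO charges. Also, energies are given in electronic energy at B3LYP-D3(BJ)/def2-SVP in the gas phase, unless something else is named, and a barrier is counted from the minimum at the reactant end of the path.

I stop in the middle of the stretch and look at all three bonds around C3 and C8. The calculation gives that at 49% of the stretch of the path in which the bonds change the electronic energy at B3LYP-D3(BJ)/def2-SVP in the gas phase is 87.4 kcal/mol above the minimum at the reactant end of the path, with C3-C8 at 2.05 Å (bond order 0.13), C3-O2 at 2.27 Å (0.53), C7-C8 at 1.73 Å (0.86).

Where is the top? By how far the bonds have come, the transition state lies at 72% of the stretch of the path in which the bonds change. On its position: the blind forecast that the transition state would be late holds: judged by how far the bond changes have come, the transition state is late.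

How high is it? The calculation gives a barrier in electronic energy above the minimum at the reactant end of the path at B3LYP-D3(BJ)/def2-SVP in the gas phase that comes to 106.4 kcal/mol. With the second functional on the same geometry it gives a barrier in electronic energy above the minimum at the reactant end of the path at ωB97M-V/def2-TZVP//B3LYP-D3(BJ)/def2-SVP in the gas phase that comes to 109.9 kcal/mol. On the height: the blind forecast of 45.0 kcal/mol for the barrier in electronic energy above the minimum at the reactant end of the path at B3LYP-D3(BJ)/def2-SVP in the gas phase was 61.4 kcal/mol too low.

Next I look near the product end, where the three-membered ring and the departing fragment are the things to check. The calculation gives that at 97% of the stretch of the path in which the bonds change the electronic energy at B3LYP-D3(BJ)/def2-SVP in the gas phase is 88.8 kcal/mol above the minimum at the reactant end of the path, with C3-C8 at 1.52 Å (bond order 0.94), C3-O2 at 2.48 Å (0.05), C7-C8 at 2.33 Å (0.08).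

Now the sequence of the two bonds that break. The calculation finds that along the path C7-C8 lags behind C3-O2. For the new bond against the old carbon-carbon bond, I note that C3-C8 and C7-C8 are about equally far along at the transition state. On that pair: the blind forecast that C3-C8 would change before C7-C8 along the path stays open: the calculation does not settle it.

What remains is the shape of the whole path. On that: the forecast that the path would run in two stages does not hold: the path has a single stage.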